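`C[C:7](C)([NH:3][NH:6]O)[CH3:2]`

C2-H6 has to be made, and C7-C2 and N6-H6 have to be broken, in the step `C[C:7](C)([NH:3][NH:6]O)[CH3:2]>>C[C-:7](C)/[NH+:3]=[N:6]\O.[CH4:2]`. A carbon-hydrogen bond forms, a carbon-carbon bond breaks, a hydrogen-nitrogen bond breaks and a nitrogen-nitrogen single bond becomes a double bond: this pattern the step shares with the other members of its class, steps that start from one molecule, all from a public data set, all recomputed at one level. The class takes in which changing bonds share an atom and leaves out all else in a structure; in size the members go up to 10 non-hydrogen atoms.

The single reactant is `C[C:7](C)([CH3:2])[NH:3][NH:6]O`, a hydrazine whose two nitrogen atoms, N3 and N6, carry a tertiary alkyl group at one end and a hydroxyl group at the other. C7 is a quaternary carbon: it bears the methyl carbon C2, two further methyl groups without labels, and N3. N3 bears one hydrogen and links C7 to N6. N6 bears the hydroxyl group and the hydrogen H6. In the drawing, three heavy atoms lie between C2 and H6: C7, N3 and N6. C2 and its three hydrogens part from C7, H6 parts from N6, and the new bond C2-H6 completes methane, `C`. The other product is `C[C-:7](C)/[NH+:3]=[N:6]\O`. In it, C7 bears two methyl groups and N3, and carries a formal negative charge. N3 keeps its hydrogen and carries a formal positive charge. A double bond now joins N3 to N6, and the hydroxyl group is the one substituent on N6.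

In this class one molecule passes through the saddle point; level, geometries and harmonic frequencies: B3LYP-D3(BJ)/def2-SVP; an ideal gas, 298.15 K, 1 atm; barriers count from the minimum at the reactant end of the path. A free energy of activation holds more than the electronic barrier: the changes in zero-point energy and thermal enthalpy, and the entropy change times minus the temperature. This step's barrier is 66.6 kcal/mol in electronic energy and 60.7 kcal/mol in free energy: a correction of -5.9 kcal/mol. By itself the entropy term is -0.7 kcal/mol: on one molecule's way to the saddle point, translation and nearly all rotation stay as they were. 51 of this class's steps give a median correction of -5.5 kcal/mol; their middle four fifths span -6.5 kcal/mol to -4.6 kcal/mol; the step told here lies inside that range. The rule to carry over: electronic barrier less 5.5 kcal/mol gives the barrier in free energy, within 1.0 kcal/mol for at least four in five counted steps. Here: 66.6 kcal/mol less 5.5 kcal/mol leaves 61.1 kcal/mol, against 60.7 kcal/mol computed: 0.4 kcal/mol apart, inside the margin. This step's electronic barrier is better taken from ωB97M-V/def2-TZVP, which on the same geometries gives 73.9 kcal/mol.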